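The question is what barriers the four ring-closing paths of `Cl[C:2]1=[CH:5]C[CH:3]=[CH:1]1` and `C/[N:9]=[CH:4]/c1cccc(F)c1` have, and what goes with the barrier.

On the meta paths the bonds C5-C4 and C3-N9 form, as drawn in `Cl[C:2]1=[CH:5]C[CH:3]=[CH:1]1.C/[N:9]=[CH:4]/c1cccc(F)c1>>C[N:9]1[C@H:3]2C[C@H:5]([C:2](Cl)=[CH:1]2)[C@H:4]1c1cccc(F)c1`; on the para paths the bonds C3-C4 and C5-N9 form, as drawn in `Cl[C:2]1=[CH:5]C[CH:3]=[CH:1]1.C/[N:9]=[CH:4]/c1cccc(F)c1>>C[N:9]1[C@H:5]2C[C@H:3]([CH:1]=[C:2]2Cl)[C@@H:4]1c1cccc(F)c1`. As drawn, no bond breaks outright. C4-N9 drops to a single bond, C5-C2 and C1-C3 drop to single bonds, and C2-C1 rises to a double bond. In the ring molecule, C2 bears the chlorine and is double-bonded to C5, while C3 is double-bonded to C1 and C1 is joined to C2, so C5 and C3 are the two ends of the diene. In the other partner, C4 carries the fluorophenyl ring and N9 the methyl group. On the meta paths C4 ends up bonded to C5, the diene end beside the chlorine-bearing C2, and N9 to C3. On the para paths the two ends swap partners. Every product has a six-membered ring of C5, C2, C1, C3, N9 and C4, bridged by the methylene carbon of the starting ring.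

The bonds alone leave two pairings, and each pairing comes in an exo and an endo form. The meta pairing leads to the exo product `CN1[C@@H]2C=C(Cl)[C@@H](C2)[C@H]1c1cccc(F)c1` and the endo product `CN1[C@H](c2cccc(F)c2)[C@H]2C[C@@H]1C=C2Cl`; the para pairing leads to the endo product `CN1[C@H]2C[C@H](C=C2Cl)[C@@H]1c1cccc(F)c1` and the exo product `CN1[C@H](c2cccc(F)c2)[C@H]2C=C(Cl)[C@@H]1C2`. At the transition state the reacting atoms form a ring of six atoms on all four paths. What, then, tells the four apart? How far have the new bonds come, and how high is each barrier?

For the bonds, by bond order is meant the Wiberg bond order in the IAO basis, by charge the IAO charge, at B3LYP-D3(BJ)/def2-SVP. The transition state is central in all four paths. The two forming bonds have made 45% of their change in bond order on average at the transition state of the exo meta path, with a synchronicity of 0.93 at the transition state of the exo meta path. Next, the two forming bonds have made 45% of their change in bond order on average at the transition state of the endo meta path, with a synchronicity of 0.75 at the transition state of the endo meta path. At the transition state of the endo meta path, C3-N9 is further along than C5-C4. For the para pairing, the two forming bonds have made 45% of their change in bond order on average at the transition state of the endo para path, with a synchronicity of 0.85 at the transition state of the endo para path. Beside this, the two forming bonds have made 44% of their change in bond order on average at the transition state of the exo para path, with a synchronicity of 0.88 at the transition state of the exo para path.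

Now the barriers. From here on, unless the sentence names something else, read every energy as electronic energy at ωB97M-V/def2-TZVP on geometries from B3LYP-D3(BJ)/def2-SVP in the gas phase and every barrier as measured from the separated molecules. The calculation gives a barrier on the exo meta path of 21.8 kcal/mol in electronic energy above the separated molecules at ωB97M-V/def2-TZVP//B3LYP-D3(BJ)/def2-SVP in the gas phase. Next comes a barrier on the endo meta path of 24.8 kcal/mol in electronic energy above the separated molecules at ωB97M-V/def2-TZVP//B3LYP-D3(BJ)/def2-SVP in the gas phase. The para pairing shows a barrier on the endo para path of 25.8 kcal/mol in electronic energy above the separated molecules at ωB97M-V/def2-TZVP//B3LYP-D3(BJ)/def2-SVP in the gas phase. Beside it stands a barrier on the exo para path of 22.9 kcal/mol in electronic energy above the separated molecules at ωB97M-V/def2-TZVP//B3LYP-D3(BJ)/def2-SVP in the gas phase.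

Which of the four barriers is the lowest? The lowest barrier in electronic energy above the separated molecules at ωB97M-V/def2-TZVP//B3LYP-D3(BJ)/def2-SVP in the gas phase in the series is 21.8 kcal/mol, on the exo meta path. The four span a range of 4.0 kcal/mol between the lowest and the highest value of the barrier in electronic energy above the separated molecules at ωB97M-V/def2-TZVP//B3LYP-D3(BJ)/def2-SVP in the gas phase in the series. Within the exo pair, the exo meta path is favoured over the exo para path, of the paths computed. Going from the exo meta path to the exo para path raises the barrier in electronic energy above the separated molecules at ωB97M-V/def2-TZVP//B3LYP-D3(BJ)/def2-SVP in the gas phase by 1.1 kcal/mol, from 21.8 kcal/mol to 22.9 kcal/mol. Within the meta pair, going from the exo meta path to the endo meta path raises the barrier in electronic energy above the separated molecules at ωB97M-V/def2-TZVP//B3LYP-D3(BJ)/def2-SVP in the gas phase by 3.0 kcal/mol, from 21.8 kcal/mol to 24.8 kcal/mol. Across the two remaining forms, the barrier in electronic energy above the separated molecules at ωB97M-V/def2-TZVP//B3LYP-D3(BJ)/def2-SVP in the gas phase on the exo para path, 22.9 kcal/mol, is lower than that on the endo meta path, 24.8 kcal/mol.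

What sets the four transition states apart at the atoms? Look at the charge on N9 and on the diene end that meets C4: that end is C5 in the meta pairing and C3 in the para pairing. The calculation places -0.29 e on N9 at the transition state of the exo meta path and -0.15 e on C5. Next stand -0.26 e on N9 at the transition state of the endo meta path and -0.18 e on C5. The para pairing brings -0.27 e on N9 at the transition state of the endo para path and -0.15 e on C3. Beside these stand -0.27 e on N9 at the transition state of the exo para path and -0.12 e on C3.

There remain the four products themselves, each set against the separate starting molecules. In rising order of the reaction energy in electronic energy between the separate, relaxed molecules of the two sides at ωB97M-V/def2-TZVP//B3LYP-D3(BJ)/def2-SVP in the gas phase: the exo meta path, -18.1 kcal/mol, and the exo para path, -18.1 kcal/mol, about the same; the endo meta path, -16.1 kcal/mol, and the endo para path, -15.9 kcal/mol, about the same. Does the reaction energy go along with the barrier here?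

Among the four paths, in every pair that differs in both, the lower barrier in electronic energy above the separated molecules at ωB97M-V/def2-TZVP//B3LYP-D3(BJ)/def2-SVP in the gas phase goes with the lower reaction energy between the separate, relaxed molecules of the two sides; in one further pair the barrier differs though the reaction energy does not.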